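`c1ccc(-[c:2]2nc[cH:6][n:7][n:4]2)cc1.CS[C:8]#[CH:5]`

What number should I quote as the barrier of this step?

Start with what sits on the reacting atoms. In the ring of the first molecule, C2 carries the phenyl group and is bonded to N4, while C6 carries a hydrogen and is bonded to N7. N4 and N7 are bonded to each other. On the alkyne, C8 carries the methylthio group and C5 carries a hydrogen. The reaction as drawn is `c1ccc(-[c:2]2nc[cH:6][n:7][n:4]2)cc1.CS[C:8]#[CH:5]>>CS[c:8]1[c:2](-c2ccccc2)nc[cH:6][cH:5]1.[N:7]#[N:4]`.

As drawn, from left to right, this step is a Diels-Alder reaction of a triazine or pyridazine with an alkyne in which dinitrogen leaves in the same kinetic step. From the saddle point the path followed at this level leads down to the aromatic ring and N2 and passes the bicyclic adduct's geometry without stopping at a minimum.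

Read from the drawing, C2-C8 forms and C6-C5 forms, while C2-N4 breaks and N7-C6 breaks.

Now for what one would expect from these structures. The forecaster reasoned that the bond-forming part would govern the saddle point. It thought the ring nitrogens and the sulfur on the alkyne should make the orbital gap favorable. It judged that the phenyl group on C2 would keep the barrier up. The forecaster expected the reaction energy to come from the new pyridine ring and the triple bond of dinitrogen. It assumed that the lost pi bond of the alkyne would cost less than those two gains.

Before any energy, one convention: barriers are counted from the separated molecules; unless something else is named they are given in electronic energy, in the gas phase, at ωB97M-V/def2-TZVP//B3LYP-D3(BJ)/def2-SVP. For the saddle point of this step the calculation arrives at a barrier in electronic energy above the separated molecules at ωB97M-V/def2-TZVP//B3LYP-D3(BJ)/def2-SVP in the gas phase that comes to 22.3 kcal/mol. The blind forecast of 27.0 kcal/mol for the barrier in electronic energy above the separated molecules at ωB97M-V/def2-TZVP//B3LYP-D3(BJ)/def2-SVP in the gas phase was 4.7 kcal/mol too high.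

Now keep the saddle point and change the kind of energy. Zero-point energy comes first, with a barrier in electronic energy with zero-point energy above the separated molecules at ωB97M-V/def2-TZVP//B3LYP-D3(BJ)/def2-SVP in the gas phase that comes to 22.7 kcal/mol. Going from electronic energy to electronic energy with zero-point energy at B3LYP-D3(BJ)/def2-SVP in the gas phase moves the barrier, counted from the separated molecules, by 0.4 kcal/mol, which counts as about the same. Enthalpy comes next, as a barrier in enthalpy above the separated molecules at ωB97M-V/def2-TZVP//B3LYP-D3(BJ)/def2-SVP in the gas phase that comes to 22.3 kcal/mol. Going from electronic energy to enthalpy at B3LYP-D3(BJ)/def2-SVP in the gas phase moves the barrier, counted from the separated molecules, by 0.0 kcal/mol, which counts as about the same.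

The free energy of activation is the difference in Gibbs free energy between the saddle point and the separated reactants at a given temperature and standard state. The calculation reports a barrier in free energy (harmonic, 1 atm) above the separated molecules at ωB97M-V/def2-TZVP//B3LYP-D3(BJ)/def2-SVP in the gas phase that comes to 35.5 kcal/mol. Going from electronic energy to free energy (harmonic, 1 atm) at B3LYP-D3(BJ)/def2-SVP in the gas phase raises the barrier, counted from the separated molecules, by 13.2 kcal/mol. A different treatment of the low modes leads to a barrier in free energy (low modes after Grimme, 1 atm) above the separated molecules at ωB97M-V/def2-TZVP//B3LYP-D3(BJ)/def2-SVP in the gas phase that comes to 36.4 kcal/mol. Going from electronic energy to free energy (low modes after Grimme, 1 atm) at B3LYP-D3(BJ)/def2-SVP in the gas phase raises the barrier, counted from the separated molecules, by 14.1 kcal/mol. The other standard state brings a barrier in free energy (harmonic, 1 M) above the separated molecules at ωB97M-V/def2-TZVP//B3LYP-D3(BJ)/def2-SVP in the gas phase that comes to 33.6 kcal/mol. Going from electronic energy to free energy (harmonic, 1 M) at B3LYP-D3(BJ)/def2-SVP in the gas phase raises the barrier, counted from the separated molecules, by 11.3 kcal/mol. With the low modes treated that way as well, the figure is a barrier in free energy (low modes after Grimme, 1 M) above the separated molecules at ωB97M-V/def2-TZVP//B3LYP-D3(BJ)/def2-SVP in the gas phase that comes to 34.5 kcal/mol. Going from electronic energy to free energy (low modes after Grimme, 1 M) at B3LYP-D3(BJ)/def2-SVP in the gas phase raises the barrier, counted from the separated molecules, by 12.2 kcal/mol.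

Next, hold the structures and change the method. Keeping the structures of the saddle point and of the minima on both sides as B3LYP-D3(BJ)/def2-SVP gave them, the barrier in electronic energy above the separated molecules in the gas phase is 17.7 kcal/mol at B3LYP-D3(BJ)/def2-SVP, 17.0 kcal/mol at B3LYP-D3(BJ)/6-31G(d), 22.7 kcal/mol at ωB97X-D/def2-SVP, 25.6 kcal/mol at ωB97X-D/def2-TZVP and 22.3 kcal/mol at ωB97M-V/def2-TZVP. Within the same functional, going from B3LYP-D3(BJ)/def2-SVP to B3LYP-D3(BJ)/6-31G(d)//B3LYP-D3(BJ)/def2-SVP, in electronic energy in the gas phase, moves the barrier, counted from the separated molecules, by 0.7 kcal/mol, which counts as about the same. With the other functional, going from B3LYP-D3(BJ)/def2-SVP to ωB97X-D/def2-SVP//B3LYP-D3(BJ)/def2-SVP, in electronic energy in the gas phase, raises the barrier, counted from the separated molecules, by 5.0 kcal/mol. Going from B3LYP-D3(BJ)/def2-SVP to ωB97X-D/def2-TZVP//B3LYP-D3(BJ)/def2-SVP, in electronic energy in the gas phase, raises the barrier, counted from the separated molecules, by 7.9 kcal/mol.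

Where does the step lead? The path ends with a reaction energy of -94.5 kcal/mol in electronic energy between the minima at the two ends of the path at ωB97M-V/def2-TZVP//B3LYP-D3(BJ)/def2-SVP in the gas phase. The geometry's own level has a reaction energy of -91.6 kcal/mol in electronic energy between the minima at the two ends of the path at B3LYP-D3(BJ)/def2-SVP in the gas phase. The step shows a reaction energy of -96.9 kcal/mol in electronic energy between the separate, relaxed molecules of the two sides at ωB97M-V/def2-TZVP//B3LYP-D3(BJ)/def2-SVP in the gas phase. The blind forecast of -78.0 kcal/mol for the reaction energy in electronic energy between the separate, relaxed molecules of the two sides at ωB97M-V/def2-TZVP//B3LYP-D3(BJ)/def2-SVP in the gas phase was 18.9 kcal/mol too high.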